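What can be read off the drawing before any number is asked for? The reactant `C[C:2]1=C(O)[NH:7][C:5]1(C)C` is a four-membered ring made of three carbon atoms and one nitrogen atom. C5 carries two methyl groups and is joined to both C2 and N7. C2 carries one methyl group and is double-bonded to the ring carbon that bears the hydroxyl group. N7 carries a hydrogen atom and sits between C5 and that same hydroxyl-bearing carbon. In the product `C/[C-:2]=C(\O)[NH+:7]=[C:5](C)C` the ring is open: C5-C2 breaks, C5-N7 rises to a double bond, C2 is drawn with a negative formal charge and N7 with a positive one. No new bond is made.

What would one make of this from the structures alone? The forecaster reasoned that the lone pair on nitrogen would push toward C5 while the electron pair of the breaking bond would stay on C2. It reasoned that separating charge out of a neutral molecule should be costly with nothing around it, so the opened form should lie above the closed one. The forecaster thought that opening the small ring, the two methyl groups on C5 and the spreading of the negative charge over the neighbouring atoms would soften that cost, but it was mistaken about the spreading: the lone pair on C2 is that of a vinyl anion, orthogonal to the π bond and largely localised. The forecaster concluded that the saddle point should look like the opened form, with the breaking bond already long. The forecaster argued that the electrons would reorganise continuously as the single bond stretches, so a smooth passage with no hidden intermediate was expected.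

Two conventions have to be fixed before the path can be followed. On energies: energies are given in electronic energy at B3LYP-D3(BJ)/def2-SVP in the gas phase, unless something else is named, and a barrier is counted from the minimum at the reactant end of the path. On bonds: by bond order is meant the Wiberg bond order in the IAO basis.

Where do C5 and C2 stand at the start of the stretch, and what has already been paid there? The computed path shows that at 2% of the stretch of the path in which the bonds change the electronic energy at B3LYP-D3(BJ)/def2-SVP in the gas phase is 23.8 kcal/mol above the minimum at the reactant end of the path, with C5-C2 at 1.72 Å (bond order 0.91).

The thing to look at next is the same pair of atoms at the other end of the stretch. There, at 100% of that stretch the energy is 59.0 kcal/mol, with C5-C2 at 2.69 Å (bond order 0.19).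

Between these two points lies the top, and the question is where. In the calculation the transition state comes at 83% of the stretch of the path in which the bonds change. As to that position, the blind forecast that the transition state would be late holds: judged by how far the bond changes have come, the transition state is late. And does anything interrupt the passage? The forecast that the path would run in one stage holds: the path runs in one stage.

How high is the top itself? The path's own geometry level yields a barrier in electronic energy above the minimum at the reactant end of the path at B3LYP-D3(BJ)/def2-SVP in the gas phase that comes to 60.1 kcal/mol. A sceptic asks whether a second functional on the same geometries says something else; it returns a barrier in electronic energy above the minimum at the reactant end of the path at ωB97M-V/def2-TZVP//B3LYP-D3(BJ)/def2-SVP in the gas phase that comes to 64.9 kcal/mol. For the height, the blind forecast of 38.0 kcal/mol for the barrier in electronic energy above the minimum at the reactant end of the path at B3LYP-D3(BJ)/def2-SVP in the gas phase came out 22.1 kcal/mol too low.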